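`CC/[N:9]=[C:6](\C)[N:2](CC(=O)OC)[C:8](C)=O>>CC[N:9](/[C:6](C)=[N:2]/CC(=O)OC)[C:8](C)=O`

`CC/[N:9]=[C:6](\C)[N:2](c1ccco1)[C:8](C)=O>>CC[N:9](/[C:6](C)=[N:2]/c1ccco1)[C:8](C)=O`

One class holds both reactions shown: taken from left to right as drawn, either one is a 1,3-shift of an acyl group between the two nitrogens of an amidine.

The single change between the two structures is the group on N2: a (methoxycarbonyl)methyl group in the (methoxycarbonyl)methyl member, a 2-furyl group in the 2-furyl member. On the left-hand side of each reaction stands an acylated amidine: the amidine carbon C6, which bears a methyl group, is joined by a double bond to N9, which carries an ethyl group, and by a single bond to N2, which holds the acetyl carbon C8 and the varied group. On the right-hand side stands an isomer of that molecule with the acetyl group on the other nitrogen: N9 carries C8 and the ethyl group, and N2 carries the varied group alone. In both reactions C8-N9 forms and C8-N2 breaks; C6-N9 drops to a single bond and N2-C6 rises to a double bond. The varied group stands on N2 on both sides, directly on an atom whose bonds change. In the (methoxycarbonyl)methyl member a methylene carbon is bonded to N2, and the ester group lies one carbon away from that nitrogen. In the 2-furyl member a ring carbon next to the ring oxygen is bonded to N2.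

Neither the level nor the medium changes: each number is a reaction energy at B3LYP-D3(BJ)/def2-SVP in the gas phase; both reaction energies are defined alike: the difference between the reactant and the product, each at its lowest located minimum, with the left-hand side subtracted; reaction energies are ranked with their signs, the more negative being the lower, and not ranked at 1.0 kcal/mol or less apart; the four numbers rest on the structures optimised at B3LYP-D3(BJ)/def2-SVP, on which the harmonic frequencies are computed at the same level; in the zero-point-corrected energy each molecule's electronic energy is raised by the zero-point energy of its harmonic vibrations. The (methoxycarbonyl)methyl member's reaction energy in electronic energy amounts to 0.7 kcal/mol, the 2-furyl member's to -8.0 kcal/mol: a difference of 8.7 kcal/mol, and the 2-furyl member lies lower. For the reaction energy in the zero-point-corrected energy the calculation returns 0.6 kcal/mol for the (methoxycarbonyl)methyl member and -7.0 kcal/mol for the 2-furyl member; the 2-furyl member's reaction energy is the lower of the two, by 7.6 kcal/mol. The difference, the 2-furyl member's reaction energy less the (methoxycarbonyl)methyl member's, is itself a reaction energy: that of a formal exchange, the 2-furyl member's reaction run forwards and the (methoxycarbonyl)methyl member's run backwards. On going from electronic energy to the zero-point-corrected energy the reaction energy of the (methoxycarbonyl)methyl member shifts by -0.1 kcal/mol, the one of the 2-furyl member by +1.0 kcal/mol: the difference goes from -8.7 kcal/mol to -7.6 kcal/mol, a change of 1.1 kcal/mol. The count for this class covers 68 pairs built from 62 reactions: by size, reaction energies shift by 0.4 kcal/mol in the median and differences change by 0.3 kcal/mol; eight in ten differences change by no more than 0.4 kcal/mol; for the 41 pairs that can be ranked in electronic energy, the ranking in the zero-point-corrected energy is the same in 37, reversed in none and too close to call in 4; this pair is part of that count. If a further pair from the class is to be judged, take the difference in the zero-point-corrected energy to be its value in electronic energy: within 0.4 kcal/mol of that value eight times out of ten; the ranking is kept in 37 of 41 ranked pairs; single reaction energies are shifted more, but less than twice as much: 0.4 kcal/mol against 0.3 kcal/mol in the median; whether the harmonic treatment is right in itself, these counts do not say. In this pair the difference changes by 1.1 kcal/mol, outside the rule's 0.4 kcal/mol; and the 2-furyl member keeps the lower reaction energy from electronic energy to the zero-point-corrected energy.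

How often such an estimate holds was counted on some computed cases of the class; for further cases it may hold less often.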